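`CC(C)/[CH:1]=[S+:3]/[O-:2].c1cc(C[C:8]#[CH:6])co1>>CC(C)[C@@H:1]1[S:3][O:2][CH:6]=[C:8]1Cc1ccoc1`

`CC(C)/[CH:1]=[S+:3]/[O-:2].COC(=O)CC[C:8]#[CH:6]>>COC(=O)CC[C:8]1=[CH:6][O:2][S:3][C@@H:1]1C(C)C`

The pair shown is made of two reactions of a single class: from left to right as drawn, a 1,3-dipolar cycloaddition of a sulfine (a thiocarbonyl oxide) to an alkyne each time.

The single change between the two structures lies in the alkyne: the 3-furyl member carries a 3-furyl group at the position where the (methoxycarbonyl)methyl member carries a (methoxycarbonyl)methyl group. The left-hand side of each reaction holds two molecules. One is the same sulfine in both members, with an isopropyl group on C1, a double bond between C1 and S3, and O2 bonded to S3; S3 bears a formal positive charge and O2 a formal negative one. The other is the alkyne, with a triple bond between C8 and C6, a hydrogen on C6 and a methylene carbon on C8. The right-hand side of each reaction is one molecule, built on a five-membered ring of C1, S3, O2, C6 and C8. Two bonds are new there: C1-C8 forms and O2-C6 forms. C1-S3 drops to a single bond, C8-C6 drops to a double bond, and the formal charges are gone. On both sides of each reaction, the changed group stands on the methylene carbon bonded to C8. One carbon atom thus separates the group from C8, and the group sits on no atom whose bonds change.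

Only the level changes; the reaction energies stay electronic and in the gas phase; lower means more negative or less positive, and a lower member is named only where the two differ by more than 1.0 kcal/mol; reactants and products keep the structures optimised at B3LYP-D3(BJ)/def2-SVP, at whichever level their energy is computed; right-hand side less left-hand side, taken between the separate, relaxed molecules of the two sides: that is either member's reaction energy.

For the reaction energy at B3LYP/def2-SVP the calculation returns -57.6 kcal/mol for the 3-furyl member and -55.9 kcal/mol for the (methoxycarbonyl)methyl member, so that the 3-furyl member lies 1.7 kcal/mol lower.

The 3-furyl member has a reaction energy of -67.7 kcal/mol at B3LYP-D3(BJ)/def2-SVP, the (methoxycarbonyl)methyl member one of -66.8 kcal/mol: too close to call, the difference being 0.9 kcal/mol.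

The difference, the (methoxycarbonyl)methyl member's reaction energy less the 3-furyl member's, is itself a reaction energy: that of a formal exchange, the (methoxycarbonyl)methyl member's reaction run forwards and the 3-furyl member's run backwards.

From B3LYP/def2-SVP to B3LYP-D3(BJ)/def2-SVP, -10.1 kcal/mol is the shift of the 3-furyl member's reaction energy and -10.9 kcal/mol that of the (methoxycarbonyl)methyl member's; the difference was +1.7 kcal/mol and becomes +0.9 kcal/mol: a change of 0.8 kcal/mol.

Within the class (566 counted pairs from 461 reactions), this change of level shifts a reaction energy by 8.4 kcal/mol and the difference within a pair by 0.7 kcal/mol, median sizes; in eight pairs out of ten the difference changes by at most 1.3 kcal/mol; ranking is possible at B3LYP/def2-SVP for 429 pairs: at B3LYP-D3(BJ)/def2-SVP the ranking comes out the same in 390, opposite in 1, too close to call in 38; that count includes this pair.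

On a further pair from this class, take the difference at B3LYP-D3(BJ)/def2-SVP to be its value at B3LYP/def2-SVP: within 1.3 kcal/mol of that value eight times out of ten; the lower member stays the lower in 390 of 429 pairs that can be ranked; for a single reaction energy the median shift is 8.4 kcal/mol, two times the difference's 0.7 kcal/mol or more; the counts compare one setting with the other and give no verdict on either level.

This pair's own difference changes by 0.8 kcal/mol between the two settings, within the rule's 1.3 kcal/mol; at B3LYP/def2-SVP the lower reaction energy belongs to the 3-furyl member; at B3LYP-D3(BJ)/def2-SVP the call is too close.

How often such an estimate holds was counted on some computed cases of the class; for further cases it may hold less often.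

The def2-SVP basis is too small for the bonds of oxidised sulfur. With the geometries unchanged, a better level, ωB97M-V/def2-TZVP, gives reaction energies of -54.1 kcal/mol for the 3-furyl member and -52.6 kcal/mol for the (methoxycarbonyl)methyl member.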